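Notes on one step, for rereading later: `COC(OC)/[CH:2]=[CH:8]/[CH2:6][S@+:7](C)[CH2-:9]>>COC(OC)[C@H:2]([CH2:9][S:7]C)[CH:8]=[CH2:6]`.

The forecaster reasoned at once that a zwitterion should collapse here to a neutral thioether with a new carbon-carbon bond. It reasoned that the driving force would be large and the charges would cancel on the way. A step like that should have a reactant-like transition state, with the forming and breaking bonds both still long. The forecaster argued that an ylide with no further stabilising group would be reactive and would keep the barrier low. The forecaster reasoned that the acetal group on C2 would push slightly the other way, with its two oxygens drawing a little electron density from the alkene. It concluded that the barrier would land somewhat above the value for a plain allyl system. For the geometry, the forecaster expected C2-C9 to be still stretched well beyond a single bond. C6-S7 should have lengthened from its starting value to about the same distance as C2-C9. The forecaster judged that the structure would be early.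

Now the drawn structures, bond by bond. In the reactant S7 carries the formal positive charge and three carbons: a methyl group, the carbanionic methylene C9 and the allylic C6. C6 is joined to C8, C8 is double-bonded to C2, and C2 bears the carbon with the two methoxy groups. The chain from C2 through C8 and C6 and S7 to C9 holds five atoms, and C2-C9 joins its two ends. C6-S7 breaks, C2-C8 drops to a single bond and C8-C6 rises to a double bond. The product keeps S7 on C9 and on its methyl group, with a terminal alkene on C2.

The step drawn here, read from left to right, is a [2,3]-sigmatropic rearrangement of an allylic sulfonium or ammonium ylide.

Energies next: what follows is electronic energy at PBE0-D3(BJ)/def2-TZVP on geometries from B3LYP-D3(BJ)/def2-SVP in the gas phase wherever nothing else is named, with each barrier counted from the reactant at its lowest located minimum. The climb comes out as a 2.6 kcal/mol barrier in electronic energy above the reactant at its lowest located minimum at PBE0-D3(BJ)/def2-TZVP//B3LYP-D3(BJ)/def2-SVP in the gas phase. The blind forecast of 14.0 kcal/mol for the barrier in electronic energy above the reactant at its lowest located minimum at PBE0-D3(BJ)/def2-TZVP//B3LYP-D3(BJ)/def2-SVP in the gas phase lies 11.4 kcal/mol over the calculated value. Across the whole step the calculation has a reaction energy of -50.5 kcal/mol in electronic energy between the separate, relaxed molecules of the two sides at PBE0-D3(BJ)/def2-TZVP//B3LYP-D3(BJ)/def2-SVP in the gas phase.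

Then the geometry, starting with the new bond. The path ends with a C2-C9 distance of 1.55 Å at the product end of the path. At the saddle point the optimised structure has a C2-C9 distance of 2.91 Å at the transition state. The forecast of 2.35 Å for C2-C9 is 0.56 Å shorter than the calculated value. On the breaking side, the path opens with a C6-S7 distance of 2.01 Å at the reactant end of the path, and the saddle point has a C6-S7 distance of 2.27 Å at the transition state. The forecast of 2.35 Å for C6-S7 is 0.08 Å longer than the calculated value and counts as a hit.

For how far each bond has come, bond orders are Wiberg bond orders in the IAO basis and charges are IAO charges, at B3LYP-D3(BJ)/def2-SVP. The saddle point carries a bond order of 0.16 for C2-C9 at the transition state and a bond order of 0.42 for C6-S7. The three-carbon part has a bond order of 1.27 for C8-C6 and a bond order of 1.69 for C2-C8, and the ylide link has a bond order of 1.37 for C9-S7.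

On the charges, the sulfur shows a charge of 0.70 e on S7 at the reactant end of the path, set beside a charge of 0.58 e on S7 at the transition state. The ylide carbon shows a charge of -0.76 e on C9 at the reactant end of the path, set beside a charge of -0.66 e on C9 at the transition state.

Progress along the path comes last. C2-C9 has made 12% of its change in bond order, and C6-S7 has made 33% of its change in bond order. At the transition state, C6-S7 is further along than C2-C9. On average the two forming and breaking bonds stand at 22% of their change in bond order at the transition state. The calculation assigns a synchronicity of 0.52 at the transition state. The blind forecast that the transition state would be early holds: the transition state is early.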